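Start with the drawing: `c1coc(C[C:4]#[CH:1])n1.C[S:5][OH:8]>>C[S@@:5]([C:4](Cc1ncco1)=[CH2:1])=[O:8]`. The left partner is a terminal alkyne. C1 is the end carbon and carries one hydrogen; C4 is the inner carbon and carries a methylene group, and that methylene links it to the carbon between oxygen and nitrogen of a five-membered oxazole ring. The right partner is small: S5 carries a methyl group and O8, and O8 carries H8.

On the right of the arrow, S5 sits on C4, next to the methylene group, and the former H8 sits on C1, which has become a methylene end of a carbon-carbon double bond. O8 stays on S5, their bond going from single to double, and has lost H8, and S5 keeps its methyl group. The oxazole ring and its methylene link are drawn the same on both sides. Two bonds form, C1-H8 and C4-S5, and one breaks, O8-H8. So H8 moves from O8 to C1, and S5 becomes bonded to C4. The step drawn here, read from left to right, is a syn addition of a sulfenic acid to an alkyne over five centres, giving the vinyl sulfoxide. That leaves two things to find out: where the transition state lies, and how the bonds move relative to one another.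

Now the path. What follows is electronic energy at B3LYP-D3(BJ)/def2-SVP in the gas phase, with each barrier counted from the complex of the two partners, wherever nothing else is named. The charges are IAO charges and the bond orders are of Wiberg's kind, in the IAO basis. The atoms to watch are H8, C1, C4 and S5. 3% into the stretch of the path in which the bonds change, the electronic energy at B3LYP-D3(BJ)/def2-SVP in the gas phase stands at 5.0 kcal/mol above the complex of the two partners; C1-H8 is 1.89 Å long (bond order 0.07), C4-S5 is 2.79 Å long (0.07), O8-H8 is 0.99 Å long (0.79).

Where does the transition state lie? 51% of the stretch of the path in which the bonds change lies before the transition state. The step carries a barrier that comes to 14.0 kcal/mol in electronic energy above the complex of the two partners at B3LYP-D3(BJ)/def2-SVP in the gas phase. Next to it stands a barrier that comes to 17.2 kcal/mol in electronic energy above the complex of the two partners at ωB97M-V/def2-TZVP//B3LYP-D3(BJ)/def2-SVP in the gas phase.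

Do O8-H8 and C1-H8 change together or one after the other? Along the path O8-H8 and C1-H8 change together. And how do these two bonds compare at the transition state? At the transition state, O8-H8 and C1-H8 are about equally far along. Where does each of the three drawn bonds pass the midpoint of its change? C1-H8 reaches half of its change at 55% of the stretch of the path in which the bonds change, O8-H8 reaches half of its change at 54% of that stretch, and C4-S5 reaches half of its change at 53% of that stretch.

The bonds to look at now are C1-H8 and O8-H8, with C4-S5 beside them. 76% into the stretch of the path in which the bonds change, the electronic energy at B3LYP-D3(BJ)/def2-SVP in the gas phase stands at 1.1 kcal/mol below the complex of the two partners; C1-H8 is 1.12 Å long (bond order 0.82), C4-S5 is 2.20 Å long (0.66), O8-H8 is 1.70 Å long (0.11). At 76% of that stretch the path is not yet at its end: the energy there lies 18.1 kcal/mol above the minimum at the product end of the path. The step has a reaction energy of -19.2 kcal/mol in electronic energy between the minima at the two ends of the path at B3LYP-D3(BJ)/def2-SVP in the gas phase.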